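When people quote "the barrier" of this step, which number do they mean, given that one saddle point seems to have several?

Start with what is drawn: `C/[N+:6]([O-:8])=[CH:7]/C1CC1.COC[CH:2]=[CH2:3]>>COC[C@H:2]1[C@@H:7](C2CC2)[N:6](C)[O:8][CH2:3]1`. On the left, C7 carries a hydrogen and a cyclopropyl group and is double-bonded to N6. N6 bears a methyl group and O8, with the formal positive charge on N6 and the formal negative charge on O8. In the partner, C2 carries the methoxymethyl group and C3 is a methylene end.

The step drawn here, read from left to right, is a 1,3-dipolar cycloaddition of a nitrone to an alkene.

C7-C2 forms and O8-C3 forms, so a new ring closes. C7-N6 drops to a single bond, and C2-C3 drops to a single bond. The saddle point of this step is exo, and its reacting atoms form a ring of five atoms.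

How high does that saddle point stand above the two molecules? What becomes of the number when the kind of energy changes, and what becomes of it when the level of theory or the medium changes?

We need a convention to begin with: what follows is electronic energy at ωB97M-V/def2-TZVP on geometries from B3LYP-D3(BJ)/def2-SVP in the gas phase, with each barrier counted from the separated molecules, wherever nothing else is named. The calculation gives a 15.4 kcal/mol barrier at ωB97M-V/def2-TZVP//B3LYP-D3(BJ)/def2-SVP in the gas phase, in electronic energy, above the separated molecules.

Now change the kind of energy, one term at a time. With zero-point energy included, the saddle point has a 17.2 kcal/mol barrier at ωB97M-V/def2-TZVP//B3LYP-D3(BJ)/def2-SVP in the gas phase, in electronic energy with zero-point energy, above the separated molecules. Enthalpy brings a 16.4 kcal/mol barrier at ωB97M-V/def2-TZVP//B3LYP-D3(BJ)/def2-SVP in the gas phase, in enthalpy, above the separated molecules. The harmonic free energy comes to a 31.2 kcal/mol barrier at ωB97M-V/def2-TZVP//B3LYP-D3(BJ)/def2-SVP in the gas phase, in free energy (harmonic, 1 atm), above the separated molecules. The low-mode treatment after Grimme has a 31.2 kcal/mol barrier at ωB97M-V/def2-TZVP//B3LYP-D3(BJ)/def2-SVP in the gas phase, in free energy (low modes after Grimme, 1 atm), above the separated molecules.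

The standard state names the reference concentration of each dissolved species to which its free energy is referred. With the standard state changed, the harmonic free energy comes to a 29.3 kcal/mol barrier at ωB97M-V/def2-TZVP//B3LYP-D3(BJ)/def2-SVP in the gas phase, in free energy (harmonic, 1 M), above the separated molecules. The low-mode treatment then has a 29.3 kcal/mol barrier at ωB97M-V/def2-TZVP//B3LYP-D3(BJ)/def2-SVP in the gas phase, in free energy (low modes after Grimme, 1 M), above the separated molecules.

Next, keep the geometries and turn to other levels of theory, back in electronic energy. Side by side, with the saddle point and the minima on both sides kept as optimised at B3LYP-D3(BJ)/def2-SVP, the barrier in electronic energy above the separated molecules in the gas phase comes to 10.3 kcal/mol at B3LYP-D3(BJ)/def2-SVP, 19.3 kcal/mol at B3LYP/6-31G(d), 10.5 kcal/mol at M06-2X/6-31G(d), 14.0 kcal/mol at PBE0-D3(BJ)/def2-TZVP and 15.4 kcal/mol at ωB97M-V/def2-TZVP. Taken singly, set against B3LYP-D3(BJ)/def2-SVP, B3LYP/6-31G(d)//B3LYP-D3(BJ)/def2-SVP raises the barrier, counted from the separated molecules, by 9.0 kcal/mol; both barriers are in electronic energy in the gas phase. Next, set against B3LYP-D3(BJ)/def2-SVP, PBE0-D3(BJ)/def2-TZVP//B3LYP-D3(BJ)/def2-SVP raises the barrier, counted from the separated molecules, by 3.7 kcal/mol; both barriers are in electronic energy in the gas phase. Then, set against B3LYP-D3(BJ)/def2-SVP, M06-2X/6-31G(d)//B3LYP-D3(BJ)/def2-SVP moves the barrier, counted from the separated molecules, by 0.2 kcal/mol: the two values count as about the same; both barriers are in electronic energy in the gas phase.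

Last comes the medium. In one treatment, going from the gas phase to a conductor-like polarizable continuum model of acetonitrile at B3LYP-D3(BJ)/def2-SVP, in electronic energy, raises the barrier, counted from the separated molecules, by 3.2 kcal/mol. In the next, going from the gas phase to the SMD (solvation model based on density) continuum model of acetonitrile at B3LYP-D3(BJ)/def2-SVP, in electronic energy, raises the barrier, counted from the separated molecules, by 2.9 kcal/mol. In a third, going from the gas phase to a conductor-like polarizable continuum model of toluene at B3LYP-D3(BJ)/def2-SVP, in electronic energy, raises the barrier, counted from the separated molecules, by 1.6 kcal/mol. In a fourth, going from the gas phase to the SMD (solvation model based on density) continuum model of toluene at B3LYP-D3(BJ)/def2-SVP, in electronic energy, raises the barrier, counted from the separated molecules, by 2.0 kcal/mol.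

Now to where the step leads. The step ends with a -23.3 kcal/mol reaction energy at ωB97M-V/def2-TZVP//B3LYP-D3(BJ)/def2-SVP in the gas phase, in electronic energy, between the minima at the two ends of the path. The path also has a -16.7 kcal/mol reaction energy at B3LYP-D3(BJ)/def2-SVP in the gas phase, in electronic energy, between the minima at the two ends of the path.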